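Look with me at this reaction and read the bonds to be made and broken off its labels: `N[C:4](O)=[O:8].C=[C:2]=[CH:6]C>>C=[C:2]1[C:4](N)(O)[O:8][CH:6]1C`. The steps of one class all share one pattern of changing bonds between the same elements; in this step a carbon-carbon bond forms, a carbon-oxygen bond forms, a carbon-carbon double bond becomes a single bond and a carbon-oxygen double bond becomes a single bond; the members are steps that start from two molecules, taken from a public data set and computed anew. Of a structure only the changing bonds, and which of them have an atom in common, decide on membership; 10 non-hydrogen atoms is the largest member's size.

What must you make? C2-C4 and C6-O8 are the two new bonds. What must you break? Each of two double bonds gives up one of its links: C6-C2 drops to a single bond, and C4-O8 drops to a single bond. Now the two molecules. `N[C:4](=[O:8])O` is carbamic acid: C4 carries an amino group and a hydroxyl group beside its double bond to O8. `C=[C:2]=[CH:6]C` is an allene, a chain of four carbons: C2 is the central carbon of the pair of double bonds, joined to a methylene end on one side and to C6 on the other. And C6? It bears one hydrogen and a methyl group. What do you get in the product, `C=[C:2]1[CH:6](C)[O:8][C:4]1(N)O`? A new ring of four atoms, C2, C4, O8 and C6, an oxetane. C4 now bears the amino group, the hydroxyl group, O8 and C2, while C6 bears O8, C2, the hydrogen and the methyl group. C2 carries the methylene end outside the ring by a double bond.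

Both barriers are electronic energies in the gas phase, counted from the separated molecules, on geometries from B3LYP-D3(BJ)/def2-SVP. This step's barrier is 64.7 kcal/mol at B3LYP/def2-SVP and 59.2 kcal/mol at B3LYP-D3(BJ)/def2-SVP: it moves by -5.5 kcal/mol. Eight of ten of the 193 steps of its class computed alike show a move between -7.1 kcal/mol and -4.8 kcal/mol, with a median of -5.7 kcal/mol: this step lies inside that span. The barrier at B3LYP-D3(BJ)/def2-SVP of a next step computed alike is estimated by its barrier at B3LYP/def2-SVP with the class's median added, give or take 1.4 kcal/mol: of the steps counted, eight of ten or more bear that out. With nothing added this step's barriers at B3LYP/def2-SVP and at B3LYP-D3(BJ)/def2-SVP lie 5.5 kcal/mol apart; the sum with the median, 59.0 kcal/mol, is 0.2 kcal/mol off, within the allowance. The 193 steps counted include this step.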